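Which bonds have to be made and which broken between the labelled atoms? You can read them off the reaction as drawn: `COC(=O)[c:4]1c(=O)o[cH:1][cH:5][cH:3]1.c1coc([CH:9]=[CH2:7])n1>>COC(=O)[C@@:4]12C(=O)O[C@@H:1]([CH:5]=[CH:3]1)[C@H:9](c1ncco1)[CH2:7]2`. As drawn, from left to right, this step is a Diels-Alder reaction of a 2-pyrone with an alkene.

Start with the molecule on the left. It is a six-membered ring with one ring oxygen, and that oxygen is bonded to a lactone carbonyl carbon. Go round the ring from this carbonyl carbon and you meet C4, C3, C5 and C1, and C1 closes the ring back to the oxygen. What sits at these atoms? C4 carries the methyl ester group and no hydrogen, while C3, C5 and C1 carry one hydrogen each. Now the partner, a vinyl group on an oxazole ring. C9 is the alkene carbon joined to the ring carbon that lies between oxygen and nitrogen, and it carries one hydrogen. C7 is the methylene end of the alkene.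

What has to be made? Two bonds form: C4-C7 and C1-C9. And what has to be broken? No bond breaks. C4-C3 drops to a single bond, C5-C1 drops to a single bond, C7-C9 drops to a single bond, and C3-C5 rises to a double bond.

What is new in the product? You now have a six-membered carbon ring of C4, C7, C9, C1, C5 and C3, and the lactone spans it as a bridge from C4 to C1. C4 now bears the ester group, the lactone carbonyl, C3 and C7. C1 bears its hydrogen, the ring oxygen, C5 and C9. C9 bears the oxazole ring and its hydrogen, and C7 is a methylene group linking C4 and C9.

Geometries from B3LYP-D3(BJ)/def2-SVP; on them electronic energies in the gas phase, barriers from the separated molecules. 25.8 kcal/mol at B3LYP/def2-SVP, 14.3 kcal/mol at B3LYP-D3(BJ)/def2-SVP: this step's barrier moves by -11.5 kcal/mol between the two. In its class, 31 steps computed alike, the same change comes to -12.5 kcal/mol in the median and to between -13.8 kcal/mol and -11.2 kcal/mol in eight of ten: this step lies inside that span. The barrier at B3LYP/def2-SVP with the class's median added came within 1.3 kcal/mol of the barrier at B3LYP-D3(BJ)/def2-SVP in eight of ten or more of these steps: allow for as much on a next step of the class. Tried on this step: 13.3 kcal/mol expected, 14.3 kcal/mol found at B3LYP-D3(BJ)/def2-SVP: off by 1.0 kcal/mol, inside the allowance.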